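Take nothing on trust, and start with what is drawn: `C[Si](C)(C)[N:9]=[N+:4]=[N-:2].C1COC([C:6]#[CH:5])O1>>C[Si](C)(C)[n:9]1[n:4][n:2][c:6](C2OCCO2)[cH:5]1`. The azide `C[Si](C)(C)[N:9]=[N+:4]=[N-:2]` carries a trimethylsilyl group on N9; N4, the middle nitrogen, holds the formal positive charge, and N2, at the free end of the chain, holds the formal negative one. The alkyne `[CH:5]#[C:6]C1OCCO1` has a hydrogen on C5, while C6 bears a five-membered ring with two oxygen atoms, attached through the ring carbon that stands between those oxygens. As drawn, from left to right, this step is a 1,3-dipolar cycloaddition of an azide to an alkyne.

Now read the other side, `C[Si](C)(C)[n:9]1[cH:5][c:6](C2OCCO2)[n:2][n:4]1`, atom by atom. N9 is joined to C5 and N2 is joined to C6, so two bonds form, N9-C5 and N2-C6, and a ring of five atoms closes through N9, N4, N2, C6 and C5. The silicon group stays on N9, the hydrogen on C5 and the oxygen ring on C6, which leaves the carbon with the hydrogen next to the nitrogen with the silicon. C5-C6, a triple bond on the left, stands inside the new ring on the right.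

Distances and energies lie beyond the drawing, and for them the calculation has to speak. Unless something else is named, barriers are counted from the complex of the two partners and given in electronic energy, in the gas phase, at B3LYP-D3(BJ)/def2-SVP. By bond order is meant the Wiberg bond order in the IAO basis, by charge the IAO charge.

How far apart are N9 and C5, and how far apart are N2 and C6? 4% of the way along the stretch of the path in which the bonds change, the electronic energy at B3LYP-D3(BJ)/def2-SVP in the gas phase lies 18.2 kcal/mol above the complex of the two partners; N9-C5 measures 2.42 Å (bond order 0.09), N2-C6 measures 2.48 Å (0.07).

And the summit: where does the transition state lie? The transition state is reached at 32% of the stretch of the path in which the bonds change. How far have N9-C5 and N2-C6 come at that place, judged by their bond orders? Early or late is judged here by the bond orders: on average the two forming bonds have come 23% of their way at the transition state (early under 40%, late over 60%), which makes it early; the place on the way, in per cent of the stretch, is a second measure. Is either of them in front there? N9-C5 and N2-C6 are about equally far along at the transition state. How high is the saddle point? In the calculation it carries a barrier of 24.4 kcal/mol at B3LYP-D3(BJ)/def2-SVP in the gas phase, in electronic energy, above the complex of the two partners. Beside it the calculation also has a barrier of 26.4 kcal/mol at ωB97M-V/def2-TZVP//B3LYP-D3(BJ)/def2-SVP in the gas phase, in electronic energy, above the complex of the two partners.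

Do N9-C5 and N2-C6 change together, or one after the other? Along the path N9-C5 and N2-C6 change together. And where does each of them pass the halfway mark? N9-C5 is half changed at 56% of the stretch of the path in which the bonds change, and N2-C6 is half changed at 56% of that stretch.

Further on, what do N9-C5 and N2-C6 measure? 97% of the way along the stretch of the path in which the bonds change, the electronic energy at B3LYP-D3(BJ)/def2-SVP in the gas phase lies 39.5 kcal/mol below the complex of the two partners; N9-C5 measures 1.48 Å (bond order 1.18), N2-C6 measures 1.44 Å (1.22). The path goes on beyond the point at 97% of that stretch: the energy there is still 22.0 kcal/mol above the minimum at the product end of the path. The calculation gives a reaction energy of -61.5 kcal/mol at B3LYP-D3(BJ)/def2-SVP in the gas phase, in electronic energy, between the minima at the two ends of the path.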